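Which bonds change in the step `CN1[C@@]2(C(=O)Nc3c2cccc3)[C@@]2(CN(C)C[CH:6]=[C:5]2[O:7][CH2:2][CH:8]=[CH2:4])[C@@H](c2ccc(OC)cc2)C1>>C1(Nc2ccccc2[C@@]12[C@@]1(CN(C[C@H:6]([C:5]1=[O:7])[CH2:4][CH:8]=[CH2:2])C)[C@H](CN2C)c1ccc(OC)cc1)=O`, how far have they changed at the saddle point, and how high is its barrier?

C5 carries O7 and is double-bonded to C6. C5 is also bonded to a quaternary spiro carbon. That spiro carbon is shared with a five-membered ring, and its neighbour in that ring bears a methoxyphenyl group. C5 and C6 belong to a ring that also holds a methyl-bearing nitrogen. That ring is six-membered. C6 bears one hydrogen and a methylene group joined to the nitrogen. O7 bears the allyl chain: C2 is bonded to O7, and C8 and C4 share a double bond.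

C4-C6 forms and C2-O7 breaks. C5-C6 becomes single and O7-C5 turns into a double bond. C4-C8 drops to a single bond and C8-C2 becomes double. The step is a Claisen shift of an allyl enol ether.

The forecaster reasoned that the gain of a carbonyl group would give an early transition state. It expected a stretched carbon-oxygen bond and a long new carbon-carbon bond there. The forecaster argued that the spiro carbon on C5 should favour a slightly more dissociative transition state. That should make both bonds a little looser than in the unsubstituted parent. It should also bring the barrier a little below that of the parent.

For scale, the two single bonds as drawn have C2-O7 measuring 1.42 Å in the path's first minimum and a C4-C6 distance of 1.55 Å at the path's product end. How long are they at the saddle point? The optimised structure has a C4-C6 separation of 2.22 Å and C2-O7 at 1.88 Å in the transition state. The guess of 2.32 Å for C4-C6 turned out 0.10 Å too long. For the breaking bond, the guess of 1.98 Å for C2-O7 lay 0.10 Å too long.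

The bond orders are Wiberg values, by GFN2-xTB. The forming and breaking bonds have a bond order of 0.33 for C4-C6 at the saddle and a bond order of 0.46 for C2-O7. On the enol side come a bond order of 1.44 for C5-C6 and a bond order of 1.36 for O7-C5. On the allyl side come a bond order of 1.37 for C8-C2 and a bond order of 1.54 for C4-C8.

How high is the step? Both energies and geometries come from the neural network potential OrbMol v2. Values are gas-phase electronic energy, measured from the reactant-side minimum, unless said otherwise. The calculation gives the rearrangement a barrier that comes to 31.1 kcal/mol. The blind guess of 28.5 kcal/mol for the barrier ended up 2.6 kcal/mol too low. Where does the step finish? For the ring ketone, the computed result is a reaction energy of -15.6 kcal/mol between the path's two minima. A single initial conformer underlies the barrier. The potential mimics ωB97M-V/def2-TZVPD. To match DFT on similar steps, the energy of the saddle point was lowered by three tenths of a kcal/mol.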